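`c1c[c:6]([B:9]2OCCO2)co1.C[C:8](=[O:3])[OH:2]`

C6 of the furan ring carries B9. The boron atom stands in a five-membered ring, bound there to two oxygen atoms. The other molecule is acetic acid: C8 bears a methyl group, the doubly bound O3 and the hydroxyl oxygen O2, which holds H2. The reaction as drawn is `c1c[c:6]([B:9]2OCCO2)co1.C[C:8](=[O:3])[OH:2]>>c1c[cH:6]co1.C[C:8]([O:3][B:9]1OCCO1)=[O:2]`. The step drawn here, read from left to right, is a protonolysis of a carbon-boron bond by a carboxylic acid through a six-membered ring.

Two bonds form, B9-O3 and C6-H2, and two break, B9-C6 and H2-O2. In the drawn structures C8-O3 drops to a single bond and O2-C8 rises to a double bond. At the transition state the reacting atoms B9, O3, C8, O2, H2 and C6 form a ring of six atoms.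

From the structures one would expect O3 to reach toward B9 as the first event, since that contact should cost little. The forecaster reasoned that a partly four-coordinate boron would weaken B9-C6 and give C6 carbanionic character, so that C6 could accept H2. The forecaster expected B9-O3 to change before B9-C6. The path should then run in two stages through one saddle point: coordination, then proton transfer coupled with the loss of B9-C6. The forecaster argued that a weak acid and a proton bound for carbon would make for a slow step. The transition state should sit midway between the two ends.

What follows is electronic energy at B3LYP-D3(BJ)/def2-SVP in the gas phase wherever nothing else is named, with each barrier counted from the complex of the two partners. By bond order is meant the Wiberg bond order in the IAO basis, by charge the IAO charge. The atoms to watch are B9 and O3. 2% into the stretch of the path in which the bonds change, the electronic energy at B3LYP-D3(BJ)/def2-SVP in the gas phase stands at 6.8 kcal/mol above the complex of the two partners; B9-O3 is 2.20 Å long (bond order 0.18), C6-H2 is 2.12 Å long (0.04), B9-C6 is 1.56 Å long (0.95), H2-O2 is 0.98 Å long (0.78).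

Where does the transition state lie? The transition state lies at 63% of the stretch of the path in which the bonds change. The blind forecast that the transition state would be central holds: judged by how far the bond changes have come at the transition state, 53% on average (under 40% early, over 60% late), the transition state is central; the per cent of the stretch says where it lies on the way, which is another measure.

How high is the climb to it? The calculation gives a 26.8 kcal/mol barrier in electronic energy above the complex of the two partners at ωB97M-V/def2-TZVP//B3LYP-D3(BJ)/def2-SVP in the gas phase. The path's own figure is a 24.4 kcal/mol barrier in electronic energy above the complex of the two partners at B3LYP-D3(BJ)/def2-SVP in the gas phase. The blind forecast of 29.0 kcal/mol for the barrier in electronic energy above the complex of the two partners at B3LYP-D3(BJ)/def2-SVP in the gas phase was 4.6 kcal/mol too high.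

In what sequence do B9-O3 and B9-C6 change? The blind forecast that B9-O3 would change before B9-C6 along the path has the numbers leaning in its favour: they put B9-O3 ahead, though not by enough on every measure for a firm call. At the transition state, B9-C6 is less advanced than B9-O3.

How do H2-O2 and C6-H2 move along the path? Along the path H2-O2 and C6-H2 change together. And the shape of the whole path? The blind forecast that the path would run in two stages does not hold: the path runs in one stage.

The atoms to watch now are B9 and C6. 98% into the stretch of the path in which the bonds change, the electronic energy at B3LYP-D3(BJ)/def2-SVP in the gas phase stands at 7.2 kcal/mol above the complex of the two partners; B9-O3 is 1.39 Å long (bond order 0.99), C6-H2 is 1.08 Å long (0.85), B9-C6 is 2.45 Å long (0.09), H2-O2 is 1.82 Å long (0.05). At 98% of that stretch the path is not yet at its end: the energy there lies 18.5 kcal/mol above the minimum at the product end of the path. The step has a reaction energy in electronic energy between the minima at the two ends of the path at B3LYP-D3(BJ)/def2-SVP in the gas phase that comes to -11.3 kcal/mol.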